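Let us start with what stands on the board. The first partner is `CC(N)=O`, with labels `C[C:7](=O)[NH2:3]`. Its carbon C7 carries a methyl group, a carbonyl oxygen and the amino nitrogen N3. The second partner is `N=O`, with labels `[O:6]=[NH:4]`: just N4 and O6 joined by a double bond, with one hydrogen on N4. The product is `C[C:7](=O)[O:6][NH:4][NH2:3]`. In it the acetyl carbon C7 is attached to O6, and N3 sits at the end of a chain, attached to N4.

So we can name the changes from the drawing alone. N4-N3 forms and C7-O6 forms. C7-N3 breaks. N4-O6 drops to a single bond. The four reacting atoms C7, N3, N4 and O6 make up a ring of four atoms at the transition state.

What would one say with nothing but these structures? The forecaster reasoned that an exchange of bonds within four centres should be costly, and it reasoned that the delocalised lone pair of the amide nitrogen should make the cleavage of C7-N3 expensive as well. From that it expected a barrier above those of ordinary additions. The forecaster pictured O6 bonding to C7 as the opening move, with C7 pushed toward a tetrahedral arrangement. Only afterwards, it thought, would C7-N3 stretch and N3 swing over to N4. The forecaster judged that the hard part, the loss of the amide bond, would fall beyond the saddle, and, although that would make the saddle early in this bond's breaking, it mistakenly inferred that the transition state should be late. The path should then show two phases: addition of oxygen to carbon, then expulsion of nitrogen.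

Now we walk the path itself. Two conventions are needed for that. For the energies, what follows is electronic energy at B3LYP-D3(BJ)/def2-SVP in the gas phase wherever nothing else is named, with each barrier counted from the complex of the two partners. For the bonds, charges are IAO charges and bond orders are Wiberg bond orders in the IAO basis.

We look at a point on the way up and ask where the three bonds of the ring stand there. 24% into the stretch of the path in which the bonds change, the electronic energy at B3LYP-D3(BJ)/def2-SVP in the gas phase stands at 41.2 kcal/mol above the complex of the two partners; N4-N3 is 1.88 Å long (bond order 0.38), C7-O6 is 2.18 Å long (0.10), C7-N3 is 1.52 Å long (0.89).

Where is the top? The transition state lies at 36% of the stretch of the path in which the bonds change. On its position: the blind forecast that the transition state would be late does not hold: judged by how far the bond changes have come, the transition state is central.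

How high is it? The calculation gives a 50.9 kcal/mol barrier in electronic energy above the complex of the two partners at B3LYP-D3(BJ)/def2-SVP in the gas phase. On the same geometry the second method yields a 50.4 kcal/mol barrier in electronic energy above the complex of the two partners at ωB97M-V/def2-TZVP//B3LYP-D3(BJ)/def2-SVP in the gas phase. Against that height, the blind forecast of 44.0 kcal/mol for the barrier in electronic energy above the complex of the two partners at B3LYP-D3(BJ)/def2-SVP in the gas phase was 6.9 kcal/mol too low.

Next comes the sequence of the two new bonds, the ones that close the ring on either side. In the calculation, along the path C7-O6 lags behind N4-N3. So the forecast that O6 would bond to C7 before N3 swung over to N4 does not hold. For the two bonds at the carbon, the blind forecast that C7-O6 would change before C7-N3 along the path stays open: the calculation does not settle it.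

What about the overall form of the path? The forecast that the path would run in two stages does not hold: the path runs in one stage.

Finally we go to the product end and look at the same three distances, now with the acetyl group on oxygen and N3 away from C7. 99% into the stretch of the path in which the bonds change, the electronic energy at B3LYP-D3(BJ)/def2-SVP in the gas phase stands at 9.0 kcal/mol above the complex of the two partners; N4-N3 is 1.40 Å long (bond order 1.08), C7-O6 is 1.38 Å long (0.99), C7-N3 is 2.54 Å long (0.01).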